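`[BH3-:7][NH3+:3].CCCC[C:4](C)=[O:5]>>[BH2:7][NH2:3].CCCC[C@@H:4](C)[OH:5]`

`[BH3-:7][NH3+:3].C[C:4](CC1OCCO1)=[O:5]>>[BH2:7][NH2:3].C[C@@H:4](CC1OCCO1)[OH:5]`

The two reactions shown share their class: either one, taken from left to right as drawn, is a transfer of two hydrogens from an amine borane to a carbonyl group.

Swap the propyl group on the ketone for a 1,3-dioxolan-2-yl group and you have the single change that separates the propyl member from the 1,3-dioxolan-2-yl member. On the left-hand side of each reaction stand the amine borane, with a formal minus charge on B7 and a formal plus charge on N3, and the ketone, with its carbonyl group made of C4 and O5. On the right-hand side stand an uncharged compound of B7 and N3 and a secondary alcohol. The right-hand side has two bonds that the left-hand side lacks: H3-O5 and H7-C4. Two bonds of the left-hand side are gone: H3-N3 and B7-H7. C4-O5 drops to a single bond.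

The propyl group is an open chain of three carbons. The 1,3-dioxolan-2-yl group is a five-membered ring with two oxygens, attached through the ring carbon between them. On both sides of the reaction, either group stands on the methylene carbon bonded to C4, one carbon further off from the atoms whose bonds change.

Which member has the lower, that is the more negative, reaction energy is said only for differences above 1.0 kcal/mol; the same structures, those optimised at B3LYP-D3(BJ)/def2-SVP, are used at both levels; neither the kind of energy nor the medium changes: each number is an electronic reaction energy in the gas phase; one definition serves both members: right-hand side less left-hand side, taken between the separate, relaxed molecules of the two sides.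

Taken at B3LYP/def2-SVP, the reaction energy is -16.6 kcal/mol in the propyl member's case and -20.5 kcal/mol in the 1,3-dioxolan-2-yl member's: a difference of 3.9 kcal/mol, and the 1,3-dioxolan-2-yl member lies lower.

At B3LYP-D3(BJ)/def2-SVP, -16.9 kcal/mol is computed as the reaction energy of the propyl member, -21.0 kcal/mol as that of the 1,3-dioxolan-2-yl member: the 1,3-dioxolan-2-yl member is lower in reaction energy by 4.1 kcal/mol.

On paper, the 1,3-dioxolan-2-yl member's reaction forwards and the propyl member's backwards add up to an exchange, whose energy is the 1,3-dioxolan-2-yl member's reaction energy less the propyl member's.

Between B3LYP/def2-SVP and B3LYP-D3(BJ)/def2-SVP the shifts in reaction energy are -0.3 kcal/mol for the propyl member, -0.5 kcal/mol for the 1,3-dioxolan-2-yl member: the difference goes from -3.9 kcal/mol to -4.1 kcal/mol, a change of 0.2 kcal/mol.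

In this class, where 271 pairs of 249 reactions are counted, a pair's difference changes by a median of 0.3 kcal/mol, against 0.5 kcal/mol for a reaction energy alone, both as sizes; in eight pairs out of ten the change is 0.6 kcal/mol or less; a lower member can be named at B3LYP/def2-SVP in 202 pairs: at B3LYP-D3(BJ)/def2-SVP the same member is lower in 187, the other in none, and the call is too close in 15; that count includes this pair.

For one more pair from the class, take the difference at B3LYP-D3(BJ)/def2-SVP to be its value at B3LYP/def2-SVP: within 0.6 kcal/mol of that value eight times out of ten; of the 202 ranked pairs the ranking survives in 187; one reaction energy alone shifts by 0.5 kcal/mol in the median, more than the 0.3 kcal/mol of a difference but short of double; the accuracy of either level is not what these counts test.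

This pair: a change of 0.2 kcal/mol in the difference, within the 0.6 kcal/mol that covers eight pairs in ten; and the 1,3-dioxolan-2-yl member keeps the lower reaction energy from B3LYP/def2-SVP to B3LYP-D3(BJ)/def2-SVP.

How often such an estimate holds was counted on some computed cases of the class; for further cases it may hold less often.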